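Which bonds have to be made and broken in `O=[C:3]([CH:9]=[N+:7]=[N-:6])[CH2:8]c1ncco1>>[N:6]#[N:7].O=[C:3]=[CH:9][CH2:8]c1ncco1`, and what stands at the reacting atoms?

As drawn, from left to right, this step is a Wolff rearrangement.

The new bond C8-C9 forms, while C8-C3 and C9-N7 break. The reactant is a diazo ketone, `[N-:6]=[N+:7]=[CH:9][C:3](=O)[CH2:8]c1ncco1`: C3 is a carbonyl carbon, bonded to its oxygen, to the methylene carbon C8 and to the diazo carbon C9. C9 carries one hydrogen and is doubly bonded to N7, which bears the formal positive charge; N7 is doubly bonded to N6, which bears the formal negative charge. C8 carries two hydrogens and the oxazole ring, joined through the ring carbon that lies between the ring oxygen and the ring nitrogen. There are two products. One is dinitrogen, `[N:6]#[N:7]`, made of N6 and N7 alone, with a triple bond between them and no formal charge. The other is the ketene `O=[C:3]=[CH:9][CH2:8]c1ncco1`: C3-C9 rises to a double bond, and C3 is bonded only to its oxygen and to C9. C8, with its two hydrogens and the ring, passes from C3 to C9.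

The energies are electronic, in the gas phase; the geometries come from B3LYP-D3(BJ)/def2-SVP and stay the same at both levels; each reaction energy is taken between the separate, relaxed molecules of the two sides. From B3LYP-D3(BJ)/def2-SVP to B3LYP-D3(BJ)/def2-TZVP this step's reaction energy goes from -20.3 kcal/mol to -26.3 kcal/mol: a shift of -6.0 kcal/mol. In this class, with 110 steps counted, the shift has its median at -5.9 kcal/mol; -6.4 kcal/mol to -5.3 kcal/mol holds eight of ten; this step, one of those counted, lies inside that span. Given a further step of the class, the reaction energy at B3LYP-D3(BJ)/def2-TZVP is estimated as the one at B3LYP-D3(BJ)/def2-SVP less 5.9 kcal/mol, allowing 0.6 kcal/mol, that span's farthest reach from its median; that margin is on the change of level alone. For this step the rule yields -20.3 kcal/mol less 5.9 kcal/mol, that is -26.2 kcal/mol; the calculation at B3LYP-D3(BJ)/def2-TZVP has -26.3 kcal/mol, a gap of 0.1 kcal/mol, inside the margin.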